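`[N-:1]=[N+:5]=[O:8].CO[C:6]1=[CH:4]CCCC1>>CO[C@:6]12CCCC[C@H:4]1[N:1]=[N:5][O:8]2`

`[N-:1]=[N+:5]=[O:8].CC(=O)[C:6]1=[CH:4]CCCC1>>CC(=O)[C@:6]12CCCC[C@H:4]1[N:1]=[N:5][O:8]2`

Read from left to right, both reactions drawn here are of one class: each is a 1,3-dipolar cycloaddition of nitrous oxide to an alkene.

The same nitrous oxide enters both the methoxy member and the acetyl member: a chain of three atoms, N1, N5 and O8, with a formal negative charge on terminal N1 and a formal positive charge on central N5. The alkene partner is in each case a cyclohexene, and its ring double bond C6-C4 joins a substituted carbon, C6, to a carbon bearing one hydrogen, C4. In both reactions two bonds form: O8-C6 at the oxygen end of the chain and N1-C4 at the nitrogen end. C6-C4 drops to a single bond, and O8-N5 drops to a single bond. The one group that is changed stands on C6: a methoxy group, attached through its oxygen, in the methoxy member, and an acetyl group, attached through its carbonyl carbon, in the acetyl member. C6 is itself a reacting atom, one that gains a bond. Each product is bicyclic, with a five-membered ring of C6, O8, N5, N1 and C4 fused to the six-membered carbon ring along C6-C4. The changed group remains on C6, at the ring fusion.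

No lower barrier is named where the two lie within 1.0 kcal/mol; all barriers here are electronic energies in the gas phase; each structure is the one optimised at B3LYP-D3(BJ)/def2-SVP, whatever the level of its energy; the zero of both barriers is the separated molecules. The barriers at M06-2X/def2-TZVP are 32.1 kcal/mol for the methoxy member and 34.4 kcal/mol for the acetyl member; the gap is 2.3 kcal/mol, and the lower barrier is the methoxy member's. At ωB97M-V/def2-TZVP one finds a barrier of 29.0 kcal/mol for the methoxy member and of 30.8 kcal/mol for the acetyl member; the gap is 1.8 kcal/mol, and the lower barrier is the methoxy member's. Between M06-2X/def2-TZVP and ωB97M-V/def2-TZVP the two barriers move by -3.1 kcal/mol (the methoxy member) and -3.6 kcal/mol (the acetyl member): the gap (the acetyl member's barrier less the methoxy member's) goes from +2.3 kcal/mol to +1.8 kcal/mol and so moves by 0.5 kcal/mol. Taking the counted pairs of the class together, 107 pairs of 124 reactions, a single barrier moves by a median of 3.0 kcal/mol, the gap of a pair by a median of 0.2 kcal/mol, signs left aside; eight of ten gaps keep within 0.3 kcal/mol; counted over the 56 pairs whose gap is called at M06-2X/def2-TZVP: the same order at ωB97M-V/def2-TZVP in 52, the other order in none, too close to call in 4; this pair is among those counted. As for a further pair of this class, take the gap at M06-2X/def2-TZVP as the estimate of the gap at ωB97M-V/def2-TZVP, usually to within 0.3 kcal/mol; a barrier by itself moves by 3.0 kcal/mol in the median, at least twice as far as a gap (0.2 kcal/mol); what is counted is how the change of level carries through a pair, not the error of either level. This pair's gap moves by 0.5 kcal/mol, beyond the 0.3 kcal/mol that eight of ten keep; and the order stands: the lower barrier is the methoxy member's at M06-2X/def2-TZVP and at ωB97M-V/def2-TZVP.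

How often such an estimate holds was counted on some computed cases of the class; for further cases it may hold less often.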